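Which atoms change partners in this step, and what sits on them as drawn?

Start with the two structures, written with labels on the reacting atoms: `CC(=O)[N:9]=[S@:6](c1cccc(Cl)c1)[CH2:7][C:1](C)=[CH2:8]>>CC(=O)[N:9]([CH2:8][C:1](C)=[CH2:7])[S:6]c1cccc(Cl)c1`.

As drawn, from left to right, this step is a [2,3] rearrangement of an allyl sulfilimine to an N-allyl sulfenamide.

On the left stands one neutral molecule with a sulfur-nitrogen double bond between S6 and N9. An acetyl group sits on N9, its carbonyl carbon bonded directly to the nitrogen. On S6 sits a benzene ring with a chlorine meta to the sulfur, and S6 is also bonded to C7, a methylene carbon. C7 leads to the alkene carbon C1, which bears a methyl group and is double-bonded to C8, a terminal methylene. Read along the bonds, the reacting atoms make an open chain: N9, S6, C7, C1, C8. S6 carries a stereo mark in this drawing.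

On the right stands one neutral molecule as well, and the two ends of that chain are now joined. C8-N9 is the new bond. C7-S6 breaks, and the allyl unit is no longer attached to sulfur. C8-C1 drops to a single bond, and C1-C7 rises to a double bond. C7 is now the terminal methylene, while C8 is the methylene carbon on nitrogen. The sulfur-nitrogen bond is drawn single on this side, and the sulfur carries no stereo mark.

Everything here is at B3LYP-D3(BJ)/def2-SVP in the gas phase, the geometries and harmonic frequencies too; the class is one in which one molecule becomes another; the two reaction energies told here are taken between the reactant and the product, each at its lowest located minimum, as the product side's energy less the reactant side's.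

This step's reaction energy: -31.4 kcal/mol in electronic energy, -30.1 kcal/mol with zero-point energy; the correction is +1.3 kcal/mol.

The correction is a change in zero-point energy, the energy that every vibration keeps even at absolute zero: no molecule is gained or lost here, so the correction reflects stiffer or softer vibrations, not more or fewer of them.

Taking every class together, over 17,607 computed steps in which one molecule becomes another, none larger than 26 non-hydrogen atoms, the corrections have 0.0 kcal/mol as their median, and four in five of them lie from -0.9 kcal/mol to +1.9 kcal/mol; without a class to go by, the rule by the count of molecules gives the estimate: the electronic reaction energy itself, with a margin of 1.9 kcal/mol.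

Within the class, over 70 counted steps, the correction has its median at +1.1 kcal/mol; +0.6 kcal/mol to +1.3 kcal/mol holds four of five; the step told here stands at the upper end of that range.

Knowing the class sharpens the estimate: add 1.1 kcal/mol to the electronic reaction energy of a further step to reach the one with zero-point energy, margin 0.5 kcal/mol, and at least four in five of the counted corrections lie that near the median; the two margins come from how far the corrections scatter; the error of the level itself is in neither.

On this step the rule by the count of molecules adds nothing: -31.4 kcal/mol against -30.1 kcal/mol computed, 1.3 kcal/mol apart, inside the count's margin of 1.9 kcal/mol.

Worked with the class's median, -31.4 kcal/mol plus 1.1 kcal/mol comes to -30.3 kcal/mol, which lies 0.2 kcal/mol from the computed -30.1 kcal/mol, inside the class's margin of 0.5 kcal/mol; of the two the class's rule lands nearer. Oxidised sulfur needs a larger basis than def2-SVP. With the geometries unchanged, a better level, ωB97M-V/def2-TZVP, gives this step an electronic reaction energy of -23.9 kcal/mol.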